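The reaction as drawn is `CC[CH:5]=[N+:7]=[N-:4].C1CC1[C:6]#[CH:8]>>CC[C@@H:5]1[N:7]=[N:4][CH:8]=[C:6]1C1CC1`. At the carbon end of the diazo group, C5 bears an ethyl group and one hydrogen. It is joined to the central nitrogen N7, which carries a formal positive charge, and the terminal nitrogen N4 carries a formal negative charge. On the alkyne, C6 bears a cyclopropyl ring and C8 is the terminal carbon with its hydrogen. As drawn, from left to right, this step is a 1,3-dipolar cycloaddition of a diazo compound to an alkyne. The bonds that form are C5-C6 and N4-C8, so a ring of five atoms closes through C5, N7, N4, C8 and C6. C5-N7 drops to a single bond, and the triple bond C6-C8 appears in the product as a ring double bond.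

From these structures the forecaster reasoned that the alkyne had no electron-withdrawing group to help orbital matching. The cyclopropyl group was thought to polarize the triple bond only mildly. The ethyl group on C5 should raise the filled orbital of the dipole, but the forecaster judged the matching with this alkyne weak and expected a barrier raised accordingly. Two new sigma bonds would replace one alkyne pi bond and the diazo pi system, so the step should release energy. The forecaster argued that this gain would be cut by the lost diazo stabilization and by a product ring with a tetrahedral carbon.

In what follows, energies are given in electronic energy at ωB97M-V/def2-TZVP//B3LYP-D3(BJ)/def2-SVP in the gas phase and a barrier is counted from the separated molecules, unless something else is named. For this saddle point the calculation finds a 15.2 kcal/mol barrier above the separated molecules, in electronic energy at ωB97M-V/def2-TZVP//B3LYP-D3(BJ)/def2-SVP in the gas phase. The blind forecast of 22.0 kcal/mol for the barrier in electronic energy above the separated molecules at ωB97M-V/def2-TZVP//B3LYP-D3(BJ)/def2-SVP in the gas phase lies 6.8 kcal/mol over the calculated value.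

Starting from the paired molecules at the reactant end of the path, the same saddle point presents an 18.3 kcal/mol barrier above the complex of the two partners, in electronic energy at ωB97M-V/def2-TZVP//B3LYP-D3(BJ)/def2-SVP in the gas phase. The gap between the two zeros can also be read at the level of the geometries. Counted from the complex of the two partners the barrier in electronic energy at B3LYP-D3(BJ)/def2-SVP in the gas phase is 4.1 kcal/mol higher than counted from the separated molecules. One caution: in a basis of this size each partner borrows the other's basis functions once the two are close, which lowers the complex and the transition state by a few kcal/mol against the separated molecules (basis-set superposition).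

How far does the method itself move the barrier? Keeping the structures of the saddle point and of the minima on both sides as B3LYP-D3(BJ)/def2-SVP gave them, the barrier in electronic energy above the separated molecules in the gas phase is 12.2 kcal/mol at B3LYP-D3(BJ)/def2-SVP, 10.8 kcal/mol at B3LYP-D3(BJ)/6-31G(d), 14.5 kcal/mol at B3LYP-D3(BJ)/def2-TZVP, 14.8 kcal/mol at ωB97X-D/def2-SVP and 15.2 kcal/mol at ωB97M-V/def2-TZVP. Taken one at a time, set against B3LYP-D3(BJ)/def2-SVP, B3LYP-D3(BJ)/6-31G(d)//B3LYP-D3(BJ)/def2-SVP lowers the barrier, counted from the separated molecules, by 1.4 kcal/mol; both barriers are in electronic energy in the gas phase. Next, set against B3LYP-D3(BJ)/def2-SVP, B3LYP-D3(BJ)/def2-TZVP//B3LYP-D3(BJ)/def2-SVP raises the barrier, counted from the separated molecules, by 2.3 kcal/mol; both barriers are in electronic energy in the gas phase. Finally, set against B3LYP-D3(BJ)/def2-SVP, ωB97X-D/def2-SVP//B3LYP-D3(BJ)/def2-SVP raises the barrier, counted from the separated molecules, by 2.6 kcal/mol; both barriers are in electronic energy in the gas phase.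

The step leads to the ring product. The path closes with a -55.5 kcal/mol reaction energy between the minima at the two ends of the path, in electronic energy at ωB97M-V/def2-TZVP//B3LYP-D3(BJ)/def2-SVP in the gas phase. The geometry's own method gives a -52.1 kcal/mol reaction energy between the minima at the two ends of the path, in electronic energy at B3LYP-D3(BJ)/def2-SVP in the gas phase. The two sides as separate molecules show a -59.0 kcal/mol reaction energy between the separate, relaxed molecules of the two sides, in electronic energy at ωB97M-V/def2-TZVP//B3LYP-D3(BJ)/def2-SVP in the gas phase. The blind forecast of -36.0 kcal/mol for the reaction energy in electronic energy between the separate, relaxed molecules of the two sides at ωB97M-V/def2-TZVP//B3LYP-D3(BJ)/def2-SVP in the gas phase lies 23.0 kcal/mol over the calculated value.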